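Let us start with what the two drawings tell us. The diene `F/[CH:6]=[CH:5]/[CH:1]=[CH2:2]` carries a fluorine on C6, and its other terminus, C2, is a plain methylene end. The partner `C=CC(=O)[CH:9]=[CH2:3]` has a ketone carbonyl flanked by two vinyl groups; C9 is the carbon attached to that carbonyl, and C3 is the methylene end of the reacting vinyl group. The second vinyl group stays as it is.

Now we read the product, `C=CC(=O)[C@@H:9]1[C@@H:6](F)[CH:5]=[CH:1][CH2:2][CH2:3]1`. C2-C3 forms and C6-C9 forms, so a six-membered carbocycle closes. C2-C1 drops to a single bond, C5-C6 drops to a single bond, and C3-C9 drops to a single bond, while C1-C5 rises to a double bond. The fluorine-bearing C6 ends up next to the acyl-bearing C9. At the saddle point the reacting atoms form a ring of six atoms, the diene is s-cis, and the approach is exo.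

The saddle point and the minima on both sides were optimised at B3LYP-D3(BJ)/def2-SVP; every other level is a single point on those geometries. One convention before any energy: unless something else is named, an energy here is an electronic energy at B3LYP-D3(BJ)/def2-SVP in the gas phase, and a barrier is counted from the separated molecules.

Our questions are these. How high is the barrier, and by how much does the number differ when we hand the same structures to another level?

We take the shifts one level after another, starting with the same functional name and the other basis set: in electronic energy in the gas phase, the change from B3LYP-D3(BJ)/def2-SVP to B3LYP-D3(BJ)/def2-TZVP//B3LYP-D3(BJ)/def2-SVP raises the barrier, counted from the separated molecules, by 3.9 kcal/mol. Next we turn to the second functional name on our list, where in electronic energy in the gas phase, the change from B3LYP-D3(BJ)/def2-SVP to PBE0-D3(BJ)/def2-SVP//B3LYP-D3(BJ)/def2-SVP lowers the barrier, counted from the separated molecules, by 1.8 kcal/mol. With its other basis set, in electronic energy in the gas phase, the change from B3LYP-D3(BJ)/def2-SVP to PBE0-D3(BJ)/def2-TZVP//B3LYP-D3(BJ)/def2-SVP moves the barrier, counted from the separated molecules, by 0.8 kcal/mol, which counts as about the same. Then the third name: in electronic energy in the gas phase, the change from B3LYP-D3(BJ)/def2-SVP to ωB97X-D/def2-SVP//B3LYP-D3(BJ)/def2-SVP raises the barrier, counted from the separated molecules, by 4.3 kcal/mol. And for the remaining one, in electronic energy in the gas phase, the change from B3LYP-D3(BJ)/def2-SVP to M06-2X/6-311+G(d,p)//B3LYP-D3(BJ)/def2-SVP raises the barrier, counted from the separated molecules, by 4.5 kcal/mol.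

With the shifts on the board, we write the barriers beside them. For the geometry's own level the calculation gives a barrier in electronic energy above the separated molecules at B3LYP-D3(BJ)/def2-SVP in the gas phase that comes to 7.3 kcal/mol. The next entry is a barrier in electronic energy above the separated molecules at B3LYP-D3(BJ)/def2-TZVP//B3LYP-D3(BJ)/def2-SVP in the gas phase that comes to 11.2 kcal/mol. Below it we write a barrier in electronic energy above the separated molecules at PBE0-D3(BJ)/def2-SVP//B3LYP-D3(BJ)/def2-SVP in the gas phase that comes to 5.5 kcal/mol. Then comes a barrier in electronic energy above the separated molecules at PBE0-D3(BJ)/def2-TZVP//B3LYP-D3(BJ)/def2-SVP in the gas phase that comes to 8.1 kcal/mol. After that we have a barrier in electronic energy above the separated molecules at ωB97X-D/def2-SVP//B3LYP-D3(BJ)/def2-SVP in the gas phase that comes to 11.6 kcal/mol. The column closes with a barrier in electronic energy above the separated molecules at M06-2X/6-311+G(d,p)//B3LYP-D3(BJ)/def2-SVP in the gas phase that comes to 11.8 kcal/mol.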